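Which groups sit on or next to the reacting atoms in `C[C:7](=[O:3])/[CH:6]=[C:9](/c1cccc(C#N)c1)[CH3:2]>>C/[C:7]([OH:3])=[CH:6]/[C:9](c1cccc(C#N)c1)=[CH2:2]`? The methyl carbon C2 stands on C9, and C9 also bears a phenyl ring with a cyano group meta to C9. The carbonyl carbon C7, with O3 as its oxygen, bears a methyl group of its own.

As drawn, from left to right, this step is a [1,5] sigmatropic shift of hydrogen from a methyl group, cis to the carbonyl group, to the oxygen of an enone or enal, giving a dienol.

What is the molecule on each side? The left side is an enone, with C7 as its carbonyl carbon and C6 and C9 as its alkene carbons. The right side is a dienol, with O3 as the oxygen of a hydroxyl group on C7 and with C2 as a methylene end.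

Where does the hydrogen stand at each end? The atoms C2, C9, C6, C7 and O3 make a chain of five atoms. H2 stands on C2 at one end of that chain on the left side, and on O3 at the other end on the right side.

Which bonds are new on the product side, and which are gone? H2-O3 forms and H2-C2 breaks.

What becomes of the bonds along the chain? C2-C9 rises to a double bond, and C9-C6 drops to a single bond. C6-C7 rises to a double bond, and C7-O3 drops to a single bond.

Energies, geometries and harmonic frequencies alike come from B3LYP-D3(BJ)/def2-SVP, gas phase; both reaction energies are taken between the reactant and the product, each at its lowest located minimum, the reactant side's energy being taken off the product side's; the class is one in which one molecule becomes another; 298.15 K, every species an ideal gas at 1 atm. The correction of this step is +1.3 kcal/mol: its reaction energy is 9.9 kcal/mol in electronic energy and 11.2 kcal/mol in free energy. +1.0 kcal/mol is the entropy term by itself: with the count of molecules unchanged, translation carries over and rotation nearly so; the rest of the correction, +0.3 kcal/mol, is zero-point energy and thermal enthalpy. Taking every class together, over 14,077 computed steps in which one molecule becomes another, none larger than 26 non-hydrogen atoms, 0.0 kcal/mol is the median correction, and from -1.7 kcal/mol to +2.8 kcal/mol lie four in five; for a step whose class is not counted, that gives: the electronic reaction energy as it stands, margin 2.8 kcal/mol. Within the class, over 153 counted steps, the correction has its median at +1.3 kcal/mol; +0.9 kcal/mol to +1.9 kcal/mol holds four of five; this step's own correction lies inside that range. For a further step of the class: add 1.3 kcal/mol to its electronic reaction energy to obtain the one in free energy; margin 0.6 kcal/mol (how far that range reaches from its median); it is the correction's spread that the margin measures: how accurate the reaction energy is at this level is another matter. Worked on this step, the rule by the count of molecules keeps 9.9 kcal/mol; computed: 11.2 kcal/mol; 1.3 kcal/mol apart, inside the count's margin of 2.8 kcal/mol. The class's rule on this step: 9.9 kcal/mol plus 1.3 kcal/mol gives 11.2 kcal/mol, which is the computed value to the tenth; here the class's rule comes nearer.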